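Notes to self on this one. The forecaster had the drawn structures, the list of bonds that change, the level, the medium and what was asked; it had no number from the calculation, so no energy, no length and no orbital value.

The step as drawn: `COC(=O)[c:7]1[n:9][n:6][cH:8][n:11][n:4]1.[CH:2]#[CH:5]>>COC(=O)[C@@:7]12[N:9]=[N:6][C@@H:8]([N:11]=[N:4]1)[CH:5]=[CH:2]2`. The step drawn here, read from left to right, is a Diels-Alder reaction of an azine with an alkyne. Partner A is `COC(=O)[c:7]1[n:9][n:6][cH:8][n:11][n:4]1`, which bears N4, N6, C7, C8, N9 and N11, and partner B is `[CH:2]#[CH:5]`, which bears C2 and C5.

Reading the drawing: partner A is a six-membered ring of four nitrogens and two carbons. C7 carries the ester group and C8 carries a hydrogen. C7 is bonded to N4 and N9, C8 is bonded to N6 and N11, and the pairs N4-N11 and N9-N6 complete the ring. Partner B is two CH carbons joined by a triple bond. Two bonds form, C7-C2 and C8-C5, so partner B spans the two ring carbons. In the product C7 and C8 are bridgehead carbons joined by three bridges: N4-N11 and N9-N6, each drawn as a nitrogen-nitrogen double bond, and C2-C5, drawn as a carbon-carbon double bond.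

From there the forecaster reasoned that the ring would work as a four-atom component with C7 and C8 as its ends, and that partner B would add across them as the two-atom part. It reasoned that the low-lying empty orbital of the nitrogen-rich ring would drive the step, and that the ester group on C7 would pull that orbital down further. The forecaster judged partner B a rather poor partner, and it weighed that against the ester group to settle on one figure for the climb above the complex.

For the forming bonds the forecaster reasoned that the ester group would drain empty-orbital density from C7 onto the carbonyl, so that the frontier coefficient at C8 would be a little larger. It expected C8-C5 to be the shorter forming bond at the transition state and C7-C2 the longer one. The difference between them should be mild, since the ring would be symmetric apart from that one substituent. The forecaster reasoned that the step would be strongly exothermic, so it expected the transition state to come early, with long forming bonds.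

Now the calculation. The level is ωB97M-V/def2-TZVP//B3LYP-D3(BJ)/def2-SVP in the gas phase, the energies are given in electronic energy and a barrier is counted from the complex of the two partners, unless something else is named. The saddle point it locates carries a single imaginary frequency of 475i cm-1, and along the path the bonds change in one stage.

How high is the climb? One figure to keep on hand is a barrier of 10.5 kcal/mol at B3LYP-D3(BJ)/def2-SVP in the gas phase, in electronic energy, above the separated molecules. The main one is a barrier of 19.4 kcal/mol at ωB97M-V/def2-TZVP//B3LYP-D3(BJ)/def2-SVP in the gas phase, in electronic energy, above the complex of the two partners, and the blind forecast of 23.0 kcal/mol for the barrier in electronic energy above the complex of the two partners at ωB97M-V/def2-TZVP//B3LYP-D3(BJ)/def2-SVP in the gas phase lies 3.6 kcal/mol over the calculated value. The full step comes with a -40.5 kcal/mol reaction energy at ωB97M-V/def2-TZVP//B3LYP-D3(BJ)/def2-SVP in the gas phase, in electronic energy, between the minima at the two ends of the path.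

Then the geometry of the saddle point, bond by bond. The optimised structure has C7-C2 at 2.19 Å at the transition state, and the forecast of 2.30 Å for C7-C2 is 0.11 Å longer than the calculated value and counts as a hit. The other forming bond is C8-C5 at 2.17 Å, and the forecast of 2.20 Å for C8-C5 is 0.03 Å longer than the calculated value and counts as a hit. C7-C2 at the transition state, 2.19 Å, and C8-C5, 2.17 Å, are about the same. For scale, the calculation has C7-C2 at 1.48 Å at the product end of the path and C8-C5 at 1.49 Å.

What about the frontier orbitals? One pairing uses the HOMO of partner B at -8.0 eV at B3LYP-D3(BJ)/def2-SVP and the LUMO of partner A at -3.3 eV at B3LYP-D3(BJ)/def2-SVP. The reverse pairing uses the HOMO of partner A at -6.8 eV at B3LYP-D3(BJ)/def2-SVP and the LUMO of partner B at 1.0 eV at B3LYP-D3(BJ)/def2-SVP. The gap from the HOMO of partner B to the LUMO of partner A at B3LYP-D3(BJ)/def2-SVP, 4.6 eV, is smaller than the gap from the HOMO of partner A to the LUMO of partner B at B3LYP-D3(BJ)/def2-SVP, 7.8 eV.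

Charges are IAO charges and bond orders are Wiberg bond orders in the IAO basis, at B3LYP-D3(BJ)/def2-SVP. Partner A has taken up 0.10 e of charge at the transition state, and partner B has given up 0.10 e of charge at the transition state. On the cost of deforming the two molecules, the electronic distortion energy of partner A at B3LYP-D3(BJ)/def2-SVP in the gas phase, 21.2 kcal/mol, is larger than that of partner B, 7.0 kcal/mol. Against that stands an electronic interaction energy of -17.8 kcal/mol between the two distorted partners at the transition state at B3LYP-D3(BJ)/def2-SVP in the gas phase.

Next, the bonds one by one at the saddle point. The forming pair shows C7-C2 with a bond order of 0.31 at the transition state and C8-C5 with a bond order of 0.33. The ring has C7-N4 with a bond order of 1.25 and N11-C8 with a bond order of 1.26, and its nitrogen pairs have N4-N11 with a bond order of 1.59 and N9-N6 with a bond order of 1.59. The carbons of partner B keep C2-C5 with a bond order of 2.56.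

C7-C2 has covered 29% of the way to its product bond order, and C8-C5 has covered 31% of the way to its product bond order. C8-C5 and C7-C2 are about equally far along at the transition state, with a synchronicity of 0.97 at the transition state. In the imaginary mode itself, of the stretching of the two forming bonds in the imaginary mode, C7-C2 makes up 45%.

How far along is the saddle point overall? On average the two forming bonds stand at 30% of their change in bond order at the transition state. The blind forecast that the transition state would be early holds: the saddle point is early.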